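How close can a forecast from the drawing alone come to the calculated barrier and bond lengths of this step?

Let us begin with what the forecaster could see. It had the structures, the bonds that change and the question, and it had no number from the calculation. The step it looked at is this: `C[C@@H]1/C(=N/N=C/c2ccccc2Cl)C[C@H](Cc2ccco2)[N:1](CCC[CH2:8][Br:9])[C@H]1Cc1ccco1>>C[C@@H]1/C(=N/N=C/c2ccccc2Cl)C[C@H](Cc2ccco2)[N+:1]2(CCC[CH2:8]2)[C@H]1Cc1ccco1.[Br-:9]`. In kind, the step is a cyclisation in which an amine expels bromide from its own chain. The chain on N1 has four carbons, and C8 at its far end carries Br9. N1-C8 forms and C8-Br9 breaks. The product bears a new five-membered ring, and bromide leaves as an anion.

Now the reasoning from there. The forecaster reasoned that a neutral molecule becoming a separated cation and anion in the gas phase must pay for that charge separation through internal electrostatics. It reasoned that the transition state should lie late, with considerable ionic character. The forecaster thought that closing a five-membered ring should help. It expected the short tether to bend the attack somewhat away from linear, at a small cost. The forecaster expected the furylmethyl groups beside N1 to press against the new ring and offset the good nucleophilicity of the amine. It expected nearby polarised hydrogens and the polarisable furan and aryl groups to stabilise the departing bromide. From these points the forecaster inferred a figure for the barrier. The forecaster expected C8-Br9 to be greatly stretched at the transition state. It reasoned that N1-C8 should be fairly well developed there, because the ring constraint should favour a short contact.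

Here the calculation comes in. The energies and geometries come from OrbMol v2, a neural network potential. Counting starts at the starting minimum, in gas-phase electronic energy.

For this step the computation yields a barrier of 26.5 kcal/mol. The blind guess of 25.0 kcal/mol for the barrier lies 1.5 kcal/mol under the calculated value. The step as a whole comes with a reaction energy that comes to 4.7 kcal/mol from the first minimum to the last, where the products stay together as an ion pair. The barrier belongs to one initial conformer.

Turn now to the bond that breaks. The reactant has a C8-Br9 separation of 1.95 Å in the path's first minimum. The saddle point has C8-Br9 of length 2.46 Å at the transition state, and the forecast of 2.55 Å for C8-Br9 is 0.09 Å longer than the calculated value. Bond orders are Wiberg's, by GFN2-xTB. The same picture gives a C8-Br9 bond order of 0.59 at the saddle point.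

That leaves the bond that forms. The product has N1-C8 of length 1.51 Å at the path's product end. The saddle point shows an N1-C8 bond order of 0.29 at the saddle and N1-C8 at 2.07 Å at the transition state. The guess of 2.05 Å for N1-C8 is 0.02 Å shorter than the calculated value. The bond orders put the transition state earlier than the late one that the forecaster expected. The potential imitates ωB97M-V/def2-TZVPD. The reaction energy is uphill only because nothing solvates the ions in the gas phase: in a polar solvent such a ring closure runs downhill, to the ammonium salt.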